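At the reactant end of the path stands `C/[C:9]([N:3]=[C:1]=O)=[C:6](/C)O`, an open chain. The carbon-carbon double bond joins C9 and C6. C9 bears a methyl group and the isocyanate nitrogen N3; C6 bears a methyl group and a hydroxyl group. N3 is doubly bonded to C1, and C1 is doubly bonded to its oxygen. The product is `C[C:9]1=[N:3][C:1](=O)[C:6]1(C)O`, a ring of four atoms made up of C9, N3, C1 and C6, in which the carbonyl group at C1 is kept and C6 still carries its methyl and hydroxyl groups.

Reading one drawing against the other gives the list of changes. C6-C1 forms, and this is the bond that closes the ring. C6-C9 drops to a single bond. C9-N3 rises to a double bond. N3-C1 drops to a single bond. The four reacting atoms are the four ring atoms, so the transition state itself is a ring of four atoms.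

Three questions remain open after this reading. How do the four changes share out along the path? Where on the path does the transition state lie? How high is the barrier?

Some conventions are needed for what the calculation gives: bond orders are Wiberg bond orders in the IAO basis, and energies are given in electronic energy at B3LYP-D3(BJ)/def2-SVP in the gas phase, unless something else is named, and a barrier is counted from the minimum at the reactant end of the path.

The place to look near the start of the stretch is the gap between C6 and C1, the two ends of the chain that have to meet. The calculation gives a point there: 2% into the stretch of the path in which the bonds change, the electronic energy at B3LYP-D3(BJ)/def2-SVP in the gas phase stands at 35.1 kcal/mol above the minimum at the reactant end of the path; C6-C1 is 2.33 Å long (bond order 0.10).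

On the question of how the changes are shared out, the calculation finds that along the path the bonds change in one stage. For the ring-closing bond in particular, C6-C1 reaches half of its change at 38% of the stretch of the path in which the bonds change.

As for the position of the saddle point, the transition state comes at 34% of that stretch. A second gauge of position is available as well: judged by how far the bond changes have come, the transition state is central.

Beyond the saddle point the same contact remains the thing to watch, now as a bond of the four-membered ring on its way to the product. In the calculation, 73% into the stretch of the path in which the bonds change, the electronic energy at B3LYP-D3(BJ)/def2-SVP in the gas phase stands at 35.8 kcal/mol above the minimum at the reactant end of the path; C6-C1 is 1.70 Å long (bond order 0.77).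

What remains is the height of the climb. Along the path itself the calculation gives a 45.3 kcal/mol barrier in electronic energy above the minimum at the reactant end of the path at B3LYP-D3(BJ)/def2-SVP in the gas phase. A single-point evaluation on the same geometries gives a 39.6 kcal/mol barrier in electronic energy above the minimum at the reactant end of the path at ωB97M-V/def2-TZVP//B3LYP-D3(BJ)/def2-SVP in the gas phase.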